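Good morning, everyone; here is today's step, and for now you look only at the structures: `CO[C:2](=O)[C@@:3]1(C)[CH:9]=[CH:8][CH:5]=[C:7]1CC#N>>CO[C:2](=O)[C@@:7]1(CC#N)[C:3](C)=[CH:9][CH:8]=[CH:5]1`. At first sight the forecaster pictured C2 moving from C3 to its ring neighbour C7 while bridging both in a single cyclic transition state.

The step drawn here, read from left to right, is a [1,5]-sigmatropic shift of an acyl group around a cyclopentadiene ring.

What do you have on the board? You have a five-membered ring made of C3, C9, C8, C5 and C7. C3 is the saturated ring carbon. It carries a methyl group and the ester group, whose carbonyl carbon is C2. C7 carries the cyanomethyl group. On the left, the ring has its double bonds at C8-C9 and C7-C5. On the right, C2 sits on C7 next to the cyanomethyl group, and C3 keeps its methyl group. Which bonds change as drawn? C2-C3 breaks and C2-C7 forms. C3-C9 rises to a double bond, and C5-C8 rises to a double bond. C7-C5 drops to a single bond, and C8-C9 drops to a single bond.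

So what would you make of that with only the drawings in hand? The forecaster reasoned that the ester carbonyl would be a good group to migrate. Its pi system should accept electron density from the diene in the bridged geometry. The forecaster expected this to stabilise the transition state beyond anything a methyl group could manage. That should keep the barrier beneath that of an alkyl walk.

And what about the two ends of the shift? The methyl group on C3 should ease departure slightly. The cyanomethyl group on C7 should slightly disfavour arrival. The forecaster judged the two termini close to equivalent, so the shift should have little net driving force. The transition state should then sit near the middle of the path. The forecaster concluded that it would be central. It expected both partial bonds to C2 to be long and alike. It mistook the cyanomethyl-bearing terminus for the weaker acceptor, though cyanomethyl is electron-withdrawing relative to methyl, and reasoned from that premise that the bond to C7 would be the longer one.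

Now you leave the drawings and turn to the calculation. How high is the climb? The level is ωB97M-V/def2-TZVP//B3LYP-D3(BJ)/def2-SVP in the gas phase and the energies are given in electronic energy, unless something else is named; a barrier is counted from the minimum at the reactant end of the path.

For this shift the calculation arrives at a barrier in electronic energy above the minimum at the reactant end of the path at ωB97M-V/def2-TZVP//B3LYP-D3(BJ)/def2-SVP in the gas phase that comes to 32.2 kcal/mol. The blind forecast of 30.0 kcal/mol for the barrier in electronic energy above the minimum at the reactant end of the path at ωB97M-V/def2-TZVP//B3LYP-D3(BJ)/def2-SVP in the gas phase was 2.2 kcal/mol too low.

And where does the step finish? It closes with a -0.5 kcal/mol reaction energy in electronic energy between the minima at the two ends of the path at ωB97M-V/def2-TZVP//B3LYP-D3(BJ)/def2-SVP in the gas phase. What kind of path connects the two minima? The path runs in one stage.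

Next come the distances around the migrating carbon, one bond at a time. Take the bond that breaks: the optimised structures give a C2-C3 distance of 1.53 Å at the reactant end of the path, then a C2-C3 distance of 1.94 Å at the transition state. The forecast of 2.15 Å for C2-C3 was 0.21 Å too long.

Now turn to the bond that forms, which has a C2-C7 distance of 1.53 Å at the product end of the path and a C2-C7 distance of 1.92 Å at the transition state. The forecast of 2.20 Å for C2-C7 was 0.28 Å too long. Set the two side by side and C2-C7 at the transition state, 1.92 Å, and C2-C3, 1.94 Å, are about the same.

Distances are one measure, and you have a second one to hand. The bond orders are of Wiberg's kind, in the IAO basis and the charges are IAO charges, at B3LYP-D3(BJ)/def2-SVP.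

At the migrating carbon you find a bond order of 0.41 for C2-C7 at the transition state and a bond order of 0.40 for C2-C3. And the ring bonds you read off the drawings? The pair that become double carry a bond order of 1.33 for C3-C9 and a bond order of 1.43 for C5-C8. The pair that become single carry a bond order of 1.34 for C7-C5 and a bond order of 1.44 for C8-C9.

How far has each bond at the migrating carbon come? C2-C7 has covered 44% of the way to its product bond order. For the other one, C2-C3 has covered 57% of the way to its product bond order. Put them on one scale and the two forming and breaking bonds have made 50% of their change in bond order on average. The blind forecast that the transition state would be central holds: the transition state is central.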